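Reaction for these notes: `C[CH:8]([OH:4])[C:2](C)(O)[CH:6](C)C>>C[CH:8]([CH:6](C)C)[C:2](C)(O)[OH:4]`.

At first sight the forecaster pictured a double shift across one carbon-carbon bond, with O4 walking from C8 to C2 while C6 walked from C2 to C8.

What the drawing gives before any reasoning: in the reactant, C8 bears a methyl group and O4, and C2 bears a methyl group, a hydroxyl group and C6, the isopropyl carbon. C2 and C8 stay bonded on both sides of the arrow. Four bonds change: C8-C6 forms, C2-O4 forms, C2-C6 breaks and C8-O4 breaks. The product has both oxygens on C2.

Now the forecast, barrier to begin with. The forecaster reasoned that a neutral molecule would have no ionic route open to it. It argued that no stepwise path through a cation would lower the cost. It reasoned that two heavy groups trading places across one bond would demand a lot of stretching before any new bonding compensated. The forecaster judged that the alkyl groups and the hydroxyl group on C2 would ease the cost somewhat, and it committed to one number for the barrier.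

Then the geometry. The forecaster expected a central transition state, since the product should lie close in energy to the reactant. O4 should sit roughly equidistant from C2 and C8. Both carbon-oxygen distances should be stretched beyond a normal single bond yet short of a full break. C2-O4 should be a shade longer than C8-O4, according to the forecaster.

So, to the calculation. What follows is electronic energy at B3LYP-D3(BJ)/def2-SVP in the gas phase wherever nothing else is named, with each barrier counted from the minimum at the reactant end of the path. How high is the climb? The calculation gives a barrier in electronic energy above the minimum at the reactant end of the path at B3LYP-D3(BJ)/def2-SVP in the gas phase that comes to 94.9 kcal/mol. The blind forecast of 62.0 kcal/mol for the barrier in electronic energy above the minimum at the reactant end of the path at B3LYP-D3(BJ)/def2-SVP in the gas phase was 32.9 kcal/mol too low. For the step as a whole there is a -7.3 kcal/mol reaction energy in electronic energy between the minima at the two ends of the path at B3LYP-D3(BJ)/def2-SVP in the gas phase. At this level the product lies further below the reactant than the forecaster expected.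

Now the saddle point itself, where C8, O4, C2 and C6 form a ring of four atoms. It carries a single imaginary frequency of 826i cm-1. The path runs in one stage. On the motion in that mode, C8-C6 makes up 36% of the stretching of the four forming and breaking bonds in the imaginary mode, and C8-O4 makes up 32% of the stretching of the four forming and breaking bonds in the imaginary mode.

How stretched are the carbon-oxygen bonds? The breaking one shows C8-O4 measuring 1.42 Å at the reactant end of the path and C8-O4 measuring 2.08 Å at the transition state. The forecast of 1.93 Å for C8-O4 was 0.15 Å too short, which counts as a hit. The new one shows C2-O4 measuring 1.41 Å at the product end of the path and C2-O4 measuring 2.23 Å at the transition state. The forecast of 1.98 Å for C2-O4 was 0.25 Å too short.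

The carbon-carbon pair is worth writing down as well. The breaking bond shows C2-C6 measuring 1.56 Å at the reactant end of the path and C2-C6 measuring 2.31 Å at the transition state. The new bond shows C8-C6 measuring 2.23 Å and C8-C6 measuring 1.55 Å at the product end of the path.

Last question for these notes: where does the saddle point stand between the two ends? By bond order is meant the Wiberg bond order in the IAO basis, by charge the IAO charge. On the breaking side, the bond order of C2-C6 at the transition state, 0.25, and that of C8-O4, 0.27, are about the same. On the forming side, the bond order of C8-C6 at the transition state, 0.33, is larger than that of C2-O4, 0.16. Turning those into progress, C2-C6 has covered 75% of the way to its product bond order at the transition state, and C8-O4 has covered 74% of the way to its product bond order. For the forming pair, C8-C6 has covered 34% of the way to its product bond order, and C2-O4 has covered 14% of the way to its product bond order. As for the sequence, along the path C2-O4 lags behind C2-C6, and along the path C8-C6 lags behind C8-O4. On average the four forming and breaking bonds stand at 49% of their change in bond order at the transition state. The blind forecast that the transition state would be central holds: this is a central transition state.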